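Start with me at the reactant end of the path, where the ring is still whole and no bond has begun to change, and write down the step: `CC(C)(CC#N)[c:1]1[n:5][s:9][c:2](=O)[o:3]1>>CC(C)(CC#N)[C:1]#[N+:5][S-:9].O=[C:2]=[O:3]`. The step drawn here, read from left to right, is a loss of carbon dioxide from a 1,3,4-oxathiazol-2-one to a nitrile sulfide.

What do you see on the left? A five-membered ring, and you can walk round it by the labels: C1, N5, S9, C2, O3, and back to C1. C2 carries an exocyclic oxygen. C1 carries the side chain: a carbon with two methyl groups and a cyanomethyl arm, and this side chain is drawn alike on both sides of the arrow. And on the right? Two species. C2 and O3 leave with the exocyclic oxygen as carbon dioxide. C1, N5 and S9 stay joined in a chain, with a positive charge drawn on N5 and a negative charge drawn on S9. So which bonds have to go? Two of the ring bonds break: C1-O3 and S9-C2. On the right, C1-N5 is drawn as a triple bond and C2-O3 as a double bond.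

Two conventions come next, and then we can walk the path. What follows is electronic energy at B3LYP-D3(BJ)/def2-SVP in the gas phase wherever nothing else is named, with each barrier counted from the minimum at the reactant end of the path. By bond order is meant the Wiberg bond order in the IAO basis, by charge the IAO charge.

With those in hand, take the shape of the path. The path runs in one stage. You have two breaking bonds to watch, C1-O3 and S9-C2. Do they change together, or one after the other? Along the path C1-O3 changes before S9-C2. In numbers, C1-O3 reaches half of its change at 31% of the stretch of the path in which the bonds change, and S9-C2 reaches half of its change at 49% of that stretch.

And where on the way does the transition state lie? The transition state comes at 48% of that stretch. Stop there and read off C1-O3 and S9-C2. 48% into the stretch of the path in which the bonds change, the electronic energy at B3LYP-D3(BJ)/def2-SVP in the gas phase stands at 32.9 kcal/mol above the minimum at the reactant end of the path; C1-O3 is 2.07 Å long (bond order 0.25), S9-C2 is 2.19 Å long (0.53). How far have the breaking bonds come at that point? The two breaking bonds have made 63% of their change in bond order at the transition state, on average: by that measure (under 40% early, over 60% late) it is late; where it lies on the way, in per cent of the stretch, is another measure. And how high is this saddle point? The calculation gives a barrier of 32.9 kcal/mol in electronic energy above the minimum at the reactant end of the path at B3LYP-D3(BJ)/def2-SVP in the gas phase, and beside it stands a barrier of 39.6 kcal/mol in electronic energy above the minimum at the reactant end of the path at ωB97M-V/def2-TZVP//B3LYP-D3(BJ)/def2-SVP in the gas phase.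

Now walk on and look again at C1-O3 and S9-C2. 97% into the stretch of the path in which the bonds change, the electronic energy at B3LYP-D3(BJ)/def2-SVP in the gas phase stands at 19.4 kcal/mol above the minimum at the reactant end of the path; C1-O3 is 2.51 Å long (bond order 0.02), S9-C2 is 2.69 Å long (0.12). At 97% of that stretch the path is not yet at its end: the energy there lies 9.5 kcal/mol above the minimum at the product end of the path. The step has a reaction energy in electronic energy between the minima at the two ends of the path at B3LYP-D3(BJ)/def2-SVP in the gas phase that comes to 9.9 kcal/mol.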